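What ring of atoms carries the change in `N[CH:8]=[O:3].CNC[CH3:6]>>CNC[CH2:6][CH:8](N)[OH:3]`? At the saddle point it is a ring of four reacting atoms: C6, H6, O3 and C8. A class here gathers steps in which the same bonds change; in this step a carbon-carbon bond forms, a hydrogen-oxygen bond forms, a carbon-hydrogen bond breaks and a carbon-oxygen double bond becomes a single bond; its fellow members are steps that start from two molecules, from a public data set, recomputed here. In the steps of one class the same bonds change and the same ones share an atom; the members have at most 10 non-hydrogen atoms.

What are the two molecules? The first is formamide, `N[CH:8]=[O:3]`. Its carbonyl carbon, C8, is double-bonded to O3 and carries an amino group and one hydrogen. The second is ethylmethylamine, `CCNC`, a secondary amine whose nitrogen bears a methyl group and an ethyl group.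

Where in the amine does the change take place? C6 is the terminal methyl carbon of the ethyl group, and H6 is one of its three hydrogens. C6 stands two bonds from the nitrogen, with a methylene carbon between them.

Which bonds change between the named atoms? C6-H6 breaks and O3-H6 forms. C8-C6 forms in the same step, and C8-O3 drops to a single bond. C6 is thus the atom at which one bond breaks and another forms.

What is new in the product, `CNC[CH2:6][CH:8](N)[OH:3]`? The new bond C8-C6 joins the two molecules, and a chain of three carbons runs from the amine nitrogen to C8. C8 now bears the amino group, its hydrogen, C6 and a hydroxyl group made of O3 and the former H6. C6 is a methylene carbon.

One level throughout, B3LYP-D3(BJ)/def2-SVP, geometries and harmonic frequencies included; 298.15 K, ideal gases at 1 atm each; in this class two molecules meet at the saddle point; each barrier is taken from the separated molecules. The Gibbs free energy of activation is the electronic barrier plus the changes in zero-point energy and thermal enthalpy, plus the entropy term, which is minus the temperature times the change in entropy. This step has an electronic barrier of 72.7 kcal/mol; in free energy it stands at 82.9 kcal/mol: a correction of +10.2 kcal/mol. +12.3 kcal/mol is the entropy term by itself: where two molecules moved and turned freely, one unit does so at the saddle point, and the rest has become vibration. 86 of this class's steps give a median correction of +9.3 kcal/mol; their middle four fifths span +7.4 kcal/mol to +10.7 kcal/mol; the step told here lies inside that range. For a further step of the class: its electronic barrier plus 9.3 kcal/mol, margin 1.9 kcal/mol: enough in at least four of five counted steps. Checked on this step itself: 82.0 kcal/mol from the rule, 82.9 kcal/mol from the calculation, a distance of 0.9 kcal/mol, inside the margin.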